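Reading the drawing first, in `COc1ccccc1[C@:3]1(C)[CH2:1][C:7](=O)[O:5]1>>COc1ccccc1[C:3](C)=[O:5].O=[C:7]=[CH2:1]`: C3 carries four different groups, namely O5, C1, a methyl group and a benzene ring, and that benzene ring has a methoxy group on the carbon next to the one bonded to C3. C1 is a methylene carbon between C3 and C7, C7 holds a carbonyl oxygen, and O5 links C7 back to C3.

As drawn, from left to right, this step is a [2+2] cycloreversion of a beta-lactone to a ketene and a carbonyl compound.

The reactant `COc1ccccc1[C@:3]1(C)[CH2:1][C:7](=O)[O:5]1` is that beta-lactone, and its lactone ring has four members: C3, C1, C7 and O5. C7 and O5 make up the ester group of the ring, with the carbonyl oxygen on C7 standing outside the ring. C3 is the stereocentre as drawn.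

Two ring bonds break, on opposite sides of the ring: C1-C3 and O5-C7. C1-C7 rises to a double bond, and C3-O5 rises to a double bond. The four ring atoms therefore part as two pairs, C3 with O5 and C1 with C7. No hydrogen moves, and no bond of the benzene ring or the methoxy group changes.

The carbonyl compound `COc1ccccc1[C:3](C)=[O:5]` has a new carbonyl group at C3, which keeps its methyl group and its benzene ring and is no longer a stereocentre. The ketene `[CH2:1]=[C:7]=O` has C7 doubly bonded to C1 and to its original carbonyl oxygen, and C1 is now a terminal methylene.

The geometries come from B3LYP-D3(BJ)/def2-SVP; the barriers, electronic energies in the gas phase, count from the reactant at its lowest located minimum. From M06-2X/def2-TZVP to ωB97M-V/def2-TZVP this step's barrier goes from 54.1 kcal/mol to 55.6 kcal/mol: by +1.5 kcal/mol. Among the 161 steps of its class computed alike the median move is +0.7 kcal/mol; between +0.1 kcal/mol and +1.6 kcal/mol lie eight of ten: this step lies inside that span. Add the class's median to a barrier at M06-2X/def2-TZVP: in eight of ten or more of these steps the sum lay within 0.9 kcal/mol of the barrier at ωB97M-V/def2-TZVP; on a next step of the class allow for as much. For this step too the sum came within the allowance: 54.8 kcal/mol, 0.8 kcal/mol from its barrier at ωB97M-V/def2-TZVP.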